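`C[C:4](=[O:6])[C@@H:2](c1ccncc1)[SiH:9](C)C>>C/[C:4]([O:6][SiH:9](C)C)=[CH:2]/c1ccncc1`

`C[C:4](=[O:6])[C@H:2](c1ccoc1)[SiH:9](C)C>>C/[C:4]([O:6][SiH:9](C)C)=[CH:2]/c1ccoc1`

Read from left to right, both reactions drawn here are of one class: each is a 1,3-shift of a silyl group from carbon to oxygen.

One group differs between the two drawings: the ring on C2, a 4-pyridyl ring in the 4-pyridyl member and a 3-furyl ring in the 3-furyl member. The 4-pyridyl ring has six atoms, one of them nitrogen, and it is attached through the carbon opposite that nitrogen. The 3-furyl ring has five atoms, one of them oxygen, and it is attached through a carbon separated from that oxygen by one ring carbon. Everything else is shared. Each reactant is a methyl ketone: C4 carries a methyl group, is double-bonded to O6 and has C2 as its other neighbour. C2 carries one hydrogen, the ring and Si9, and Si9 carries two methyl groups and one hydrogen. In both members Si9-O6 forms and Si9-C2 breaks; C2-C4 rises to a double bond and C4-O6 drops to a single bond. The varied ring is bonded directly to C2, a reacting atom at one end of the breaking Si9-C2 bond. Each product is a silyl enol ether: O6 links C4 to the dimethylsilyl group, C4 keeps its methyl group, and C2 keeps its hydrogen and the ring.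

Two barriers that lie 1.0 kcal/mol or less apart count as too close to call; one set of geometries, from B3LYP-D3(BJ)/def2-SVP, serves both kinds of energy, and the harmonic frequencies come from there too; every barrier below is computed at B3LYP-D3(BJ)/def2-SVP in the gas phase; either member's barrier starts from the reactant at its lowest located minimum; 298.15 K and 1 atm, ideal gas, are the conditions of the free energies.

For the 4-pyridyl member the barrier in electronic energy is 33.8 kcal/mol, for the 3-furyl member it is 35.2 kcal/mol; between the two lies a gap of 1.4 kcal/mol, the 4-pyridyl member being the lower.

The 4-pyridyl member's barrier stands at 33.0 kcal/mol and the 3-furyl member's at 33.9 kcal/mol in free energy: the two lie 0.9 kcal/mol apart, too close to call.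

Going from electronic energy to free energy, the barrier of the 4-pyridyl member moves by -0.8 kcal/mol, that of the 3-furyl member by -1.3 kcal/mol: the gap (the 3-furyl member's barrier less the 4-pyridyl member's) goes from +1.4 kcal/mol to +0.9 kcal/mol and so moves by 0.5 kcal/mol.

Taking the counted pairs of the class together, 196 pairs of 185 reactions, the same change of the kind of energy moves a barrier by 0.4 kcal/mol in the median and a pair's gap by 0.5 kcal/mol, sizes without sign; eight of ten gaps move by 0.9 kcal/mol or less; where the gap is called in electronic energy, in 127 pairs, the order holds in free energy in 105, turns in none and is too close to call in 22; the count takes in this pair too.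

Turning to a further pair of the class, the gap in electronic energy carries over to free energy as it is, within 0.9 kcal/mol in eight cases of ten; a barrier by itself moves by 0.4 kcal/mol in the median, no further than a gap (0.5 kcal/mol); what is counted is what the change of the kind of energy does to a pair's gap, not the error of the harmonic treatment.

Here the gap moves by 0.5 kcal/mol, which is within the allowance of 0.9 kcal/mol; the 4-pyridyl member has the lower barrier in electronic energy; in free energy the two are too close to call.

How often such an estimate holds was counted on some computed cases of the class; for further cases it may hold less often.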